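The first thought on seeing these two molecules would go to which ends must join. The step as drawn is `[CH2:8]=[N+:5]=[N-:7].COC(=O)c1ccc([C:2]#[C:6]C)cc1>>COC(=O)c1ccc([C:2]2=[C:6](C)[N:7]=[N:5][CH2:8]2)cc1`. The step drawn here, read from left to right, is a 1,3-dipolar cycloaddition of a diazo compound to an alkyne. Partner A is `[CH2:8]=[N+:5]=[N-:7]`, which bears N5, N7 and C8, and partner B is `C[C:6]#[C:2]c1ccc(C(=O)OC)cc1`, which bears C2 and C6. In partner A, C8 is the methylene end, N5 is the central nitrogen and N7 is the terminal nitrogen. In partner B, C2 carries the aryl ring with its para ester group, and C6 carries the methyl group. C8-C2 and N7-C6 are the new bonds, and a five-membered ring closes that holds C2, C6, N7, N5 and C8. The triple bond C2-C6 becomes a double bond of that ring, and C8-N5 drops to a single bond.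

The forecaster reasoned that the diazo carbon C8 would be the nucleophilic end of the dipole. The forecaster mistook C2 for the more electrophilic carbon because it would be better conjugated through the aryl ring and its ester group, but such an acceptor in fact makes the far carbon, C6, the more electrophilic one. The forecaster judged that the terminal nitrogen N7 would be a weaker donor. The methyl group on C6 should donate electrons to that carbon. C8-C2 should therefore be the shorter of the two forming distances at the transition state, and N7-C6 should be the longer one. The forecaster concluded that the transition state would lie early because the reaction should be strongly exothermic. Both partners should stay close to their original shapes, and both forming distances should remain far from bonded values. For the barrier, the forecaster argued that the dipole would have to bend before the orbitals could overlap well. The alkyne would have to distort from linearity as well. The methyl group should raise the barrier relative to a terminal alkyne. The aryl ester group should lower the accepting orbital of the alkyne and should offset part of that rise.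

The path runs in one stage, and the optimised saddle point has a single imaginary frequency of 461i cm-1. At this saddle point the reacting atoms form a ring of five atoms. Across the new carbon-carbon contact the structure has a C8-C2 distance of 2.25 Å at the transition state. The forecast of 2.22 Å for C8-C2 was 0.03 Å too short, which counts as a hit. The contact between nitrogen and carbon comes next, with an N7-C6 distance of 2.28 Å. The forecast of 2.50 Å for N7-C6 was 0.22 Å too long. The closed ring of the product has a C8-C2 distance of 1.50 Å at the product end of the path and an N7-C6 distance of 1.43 Å.

How far have the bonds come at the saddle point? By bond order is meant the Wiberg bond order in the IAO basis, by charge the IAO charge, at B3LYP-D3(BJ)/def2-SVP. The bond order of C8-C2 at the transition state, 0.30, and that of N7-C6, 0.27, are about the same. The bonds already present in the partners stand at C8-N5 with a bond order of 1.34 at the transition state, C2-C6 with a bond order of 2.44 and N5-N7 with a bond order of 2.28. C8-C2 has covered 29% of the way to its product bond order, and N7-C6 has covered 24% of the way to its product bond order. The two forming bonds have made 27% of their change in bond order on average, and the structure has a synchronicity of 0.91 at the transition state. The blind forecast that the transition state would be early holds: the saddle point is early. Charge moves between the partners as well: partner A has given up 0.10 e of charge at the transition state, and partner B has taken up 0.10 e of charge at the transition state.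

The energies remain. Unless something else is named, an energy here is an electronic energy at ωB97M-V/def2-TZVP on geometries from B3LYP-D3(BJ)/def2-SVP in the gas phase and a barrier is counted from the separated molecules. Reaching the saddle point costs distortion in both partners: the electronic distortion energy of partner B at B3LYP-D3(BJ)/def2-SVP in the gas phase, 11.5 kcal/mol, is smaller than that of partner A, 18.1 kcal/mol. Opposite this cost stands an electronic interaction energy of -13.8 kcal/mol between the two distorted partners at the transition state at B3LYP-D3(BJ)/def2-SVP in the gas phase. The whole step carries a reaction energy of -55.5 kcal/mol at ωB97M-V/def2-TZVP//B3LYP-D3(BJ)/def2-SVP in the gas phase, in electronic energy, between the separate, relaxed molecules of the two sides. The surrounding medium enters next. At B3LYP-D3(BJ)/def2-SVP, in electronic energy, a conductor-like polarizable continuum model of acetonitrile in place of the gas phase raises the barrier, counted from the separated molecules, by 1.2 kcal/mol. At B3LYP-D3(BJ)/def2-SVP, in electronic energy, a conductor-like polarizable continuum model of toluene in place of the gas phase moves the barrier, counted from the separated molecules, by 0.7 kcal/mol: the two values count as about the same. The height of the barrier is the last question. In the calculation, level after level on the same structures (the saddle point and the minima on both sides, from B3LYP-D3(BJ)/def2-SVP), the barrier in electronic energy above the separated molecules in the gas phase reads 15.7 kcal/mol at B3LYP-D3(BJ)/def2-SVP, 20.4 kcal/mol at B3LYP/6-31G(d), 17.6 kcal/mol at B3LYP-D3(BJ)/def2-TZVP, 18.3 kcal/mol at M06-2X/6-311+G(d,p) and 18.5 kcal/mol at ωB97M-V/def2-TZVP. The blind forecast of 17.0 kcal/mol for the barrier in electronic energy above the separated molecules at ωB97M-V/def2-TZVP//B3LYP-D3(BJ)/def2-SVP in the gas phase was 1.5 kcal/mol too low, which counts as a hit.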